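`O=[C:8](O)[CH2:2][C:7](O)=[O:5]`

The bonds of this case change within a ring of four reacting atoms, C2, C7, O5 and C8, at the saddle point of the step `O=[C:8](O)[CH2:2][C:7](O)=[O:5]>>O=[C:8](O)[O:5][C:7](O)=[CH2:2]`. A carbon-oxygen bond forms, a carbon-carbon bond breaks, a carbon-carbon single bond becomes a double bond and a carbon-oxygen double bond becomes a single bond: this pattern the step shares with the other members of its class, steps that start from one molecule, all from two public data sets, all recomputed at one level. Of a structure only the changing bonds, and which of them have an atom in common, decide on membership; 10 non-hydrogen atoms is the largest member's size.

The reactant is malonic acid, in which the methylene carbon C2 stands between two carboxylic acid groups. C7 is the carbon of one group and carries a hydroxyl group and the carbonyl oxygen O5. C8 is the carbon of the other group and carries its own hydroxyl group and carbonyl oxygen. In the drawing, C8 and O5 have no bond between them: the shortest route from one to the other runs through C2 and C7, three bonds long. The reacting atoms are three carbons and one oxygen, and no hydrogen stands among them. Between these atoms, the C8-O5 bond forms and the C2-C8 bond breaks. C2-C7 rises to a double bond, and C7-O5 drops to a single bond. The product is an isomer of the reactant, an ester of carbonic acid with an enol, and O5 is its new bridge between two carbons. C8 now bears O5, a carbonyl oxygen and a hydroxyl group. C7 bears O5, a hydroxyl group and the double bond to C2, which is now a terminal methylene carbon.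

Both barriers count from the minimum at the reactant end of the path, at B3LYP-D3(BJ)/def2-SVP, with geometries and harmonic frequencies of that level, as an ideal gas at 298.15 K and 1 atm; in this class one molecule passes through the saddle point. Zero-point energy, thermal enthalpy and entropy all change on the way up; the first two changes, and minus the temperature times the third, make the electronic barrier a free energy of activation. For this step the calculation gives 68.7 kcal/mol in electronic energy and 67.8 kcal/mol in free energy: its correction is -0.9 kcal/mol. 244 steps of the class are counted: their median correction is -1.8 kcal/mol, and four of five run from -3.2 kcal/mol to -0.4 kcal/mol; this step's correction lies inside that range. Taking 1.8 kcal/mol off the electronic barrier of each of these steps gave the one in free energy to within 1.4 kcal/mol in at least four cases in five: the margin to keep. Tried on this step: 68.7 kcal/mol with 1.8 kcal/mol taken off comes to 66.9 kcal/mol; the calculation gives 67.8 kcal/mol: 0.9 kcal/mol off, inside the margin.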